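`CO[C:3]([CH:5]=[CH2:6])=[CH2:1].c1ccc([CH:9]=[S:7])cc1>>CO[C:3]1=[CH:5][CH2:6][S:7][C@H:9](c2ccccc2)[CH2:1]1`

`O=C[C:3]([CH:5]=[CH2:6])=[CH2:1].c1ccc([CH:9]=[S:7])cc1>>O=C[C:3]1=[CH:5][CH2:6][S:7][C@H:9](c2ccccc2)[CH2:1]1`

Each of the two reactions drawn here, read from left to right, is a hetero-Diels-Alder reaction of a diene with a thiocarbonyl compound.

One group differs between the two drawings: C3 of the diene carries a methoxy group, bound through its oxygen, in the methoxy member, and a formyl group, bound through its carbon, in the formyl member. Everything else is identical. Note the chain order for later: C1, C3, C5, C6, with C1-C3 and C5-C6 drawn double and C3-C5 drawn single. The partner in both members is thiobenzaldehyde, with the carbon-sulfur double bond C9-S7 and a phenyl ring on C9.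

Two bonds form in both members: C1-C9 at one end of the diene and C6-S7 at the other. As drawn, no bond breaks outright. C1-C3, C5-C6 and C9-S7 each drop to a single bond, and C3-C5 rises to a double bond.

Position of the changed group: C3 is an inner diene carbon and takes part in neither new bond. Its direct neighbour C1 is one end of C1-C9, and C6, on C6-S7, lies two bonds off.

Each product is a six-membered ring of C1, C3, C5, C6, S7 and C9, with one sulfur atom and a stereocentre at C9, which keeps the phenyl ring. The methoxy or formyl group stays on C3, now a ring carbon of the double bond C3-C5.

Both members' barriers are counted from the separated molecules; the barriers are given in electronic energy, in the gas phase; the energies at both levels rest on the geometries optimised at B3LYP-D3(BJ)/def2-SVP; no lower barrier is named where the two lie within 1.0 kcal/mol.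

For the methoxy member the barrier at M06-2X/def2-TZVP is 7.6 kcal/mol, for the formyl member it is 6.0 kcal/mol; the formyl member's is the lower by 1.6 kcal/mol.

At ωB97M-V/def2-TZVP, the methoxy member has a barrier of 8.1 kcal/mol and the formyl member one of 6.8 kcal/mol, a gap of 1.3 kcal/mol with the formyl member as the lower.

The change from M06-2X/def2-TZVP to ωB97M-V/def2-TZVP moves the methoxy member's barrier by +0.5 kcal/mol and the formyl member's by +0.8 kcal/mol; the gap between the two, counted as the formyl member's barrier less the methoxy member's, changes from -1.6 kcal/mol to -1.3 kcal/mol, by 0.3 kcal/mol.

Taking the counted pairs of the class together, 99 pairs of 135 reactions, by size, the median move is 0.7 kcal/mol for a barrier and 0.2 kcal/mol for a gap, and eight gaps of ten move by 0.3 kcal/mol or less; the order that is called at M06-2X/def2-TZVP, in 68 pairs, stands at ωB97M-V/def2-TZVP in 63, is turned round in none and is too close to call in 5; the class's count takes in this pair too.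

If a further pair of this class is in question, what the gap is at M06-2X/def2-TZVP serves as the estimate at ωB97M-V/def2-TZVP, and eight of ten stay within 0.3 kcal/mol of that; a single barrier is another matter: its median move, 0.7 kcal/mol, is at least twice the gap's, 0.2 kcal/mol; what is counted is what the change of level does to a pair's gap, not the error of either level.

Worked on this pair: a move of 0.3 kcal/mol, within the allowance of 0.3 kcal/mol; and the order stands: the lower barrier is the formyl member's at M06-2X/def2-TZVP and at ωB97M-V/def2-TZVP.

How often such an estimate holds was counted on some computed cases of the class; for further cases it may hold less often.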